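At the reactant end of the path lies `C=[CH:2][O:6][C:5](=C)[N:8](C)O`, an open chain that contains no ring. O6 bridges two carbons. C2 carries a hydrogen and a terminal methylene, and C5 carries a second methylene and N8. N8 in turn bears a methyl group and a hydroxy group, so it is joined to three neighbours, one of them C5. The reaction as drawn is `C=[CH:2][O:6][C:5](=C)[N:8](C)O>>C=[CH:2][N:8](C)O.C=[C:5]=[O:6]`. Reading across the arrow gives the list of changes. N8-C2 forms, and nothing in the reactant links these two atoms. C2-O6 breaks. N8-C5 breaks. C5-O6 rises to a double bond. Two bonds therefore break and one forms, and a single molecule gives two. C2 exchanges O6 for N8 as its partner, which gives `C=[CH:2][N:8](C)O`, where N8 keeps its methyl and hydroxy groups. C5 keeps its methylene and O6 and becomes the central carbon of `C=[C:5]=[O:6]`. The atoms involved are C2, O6, C5 and N8, and at the transition state the reacting atoms form a ring of four atoms.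

By bond order is meant the Wiberg bond order in the IAO basis. Two questions are open. Where on the path does the transition state lie, and how high is it? And do the bonds change together or one after the other? To answer them, unless something else is named, an energy here is an electronic energy at B3LYP-D3(BJ)/def2-SVP in the gas phase, and a barrier is counted from the minimum at the reactant end of the path.

Three contacts in the ring are the ones to look at: N8 to C2, C2 to O6, and N8 to C5. 26% into the stretch of the path in which the bonds change, the electronic energy at B3LYP-D3(BJ)/def2-SVP in the gas phase stands at 46.5 kcal/mol above the minimum at the reactant end of the path; N8-C2 is 1.87 Å long (bond order 0.41), C2-O6 is 1.68 Å long (0.66), N8-C5 is 1.45 Å long (0.94).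

The next place to look is the saddle point of the path. The transition state lies at 32% of the stretch of the path in which the bonds change. Judged by how far the bond changes have come, the transition state is early. The climb to this saddle point comes out as a barrier of 48.9 kcal/mol in electronic energy above the minimum at the reactant end of the path at B3LYP-D3(BJ)/def2-SVP in the gas phase, alongside a barrier of 48.5 kcal/mol in electronic energy above the minimum at the reactant end of the path at ωB97M-V/def2-TZVP//B3LYP-D3(BJ)/def2-SVP in the gas phase.

Now the sequence of the bond changes, beginning with the two bonds at C2. Along the path C2-O6 and N8-C2 change together. The third contact is the one to set beside this pair. Along the path N8-C5 lags behind N8-C2, and along the path N8-C5 lags behind C2-O6. The midpoints of the three changes place this sequence on the path: C2-O6 is half changed at 31% of the stretch of the path in which the bonds change, N8-C2 is half changed at 32% of that stretch, and N8-C5 is half changed at 66% of that stretch. Along the path the bonds change in one stage.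

Beyond the saddle point the same three contacts stay in view. The one to watch here is the link between N8 and C5, the bond that joins the two fragments drawn on the right of the arrow. 75% into the stretch of the path in which the bonds change, the electronic energy at B3LYP-D3(BJ)/def2-SVP in the gas phase stands at 11.5 kcal/mol above the minimum at the reactant end of the path; N8-C2 is 1.43 Å long (bond order 1.01), C2-O6 is 2.53 Å long (0.01), N8-C5 is 1.87 Å long (0.41). At 75% of that stretch the path is not yet at its end: the energy there lies 9.3 kcal/mol above the minimum at the product end of the path. The step has a reaction energy in electronic energy between the minima at the two ends of the path at B3LYP-D3(BJ)/def2-SVP in the gas phase that comes to 2.2 kcal/mol.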